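Question: which number is the barrier of the step below, and what does each candidate number count?

The ring in which the bonds change can be read from the drawn step, `Cl[B-:1](Cl)([CH2:9][CH:2]=[CH2:3])[N+:8](C1CCC1)=[CH2:5]>>Cl[B:1](Cl)[N:8](C1CCC1)[CH2:5][CH2:3][CH:2]=[CH2:9]`: B1, C9, C2, C3, C5 and N8 make six atoms. At the saddle point these six lie as a boat. The step drawn here, read from left to right, is a transfer of the allyl group from boron to the imine carbon within the adduct of an allylborane with an imine, over a ring of six, giving an aminoborane. On the left, B1 carries two chlorines, C9 and N8, and N8 carries a cyclobutyl group and the methylene carbon C5. B1 bears a formal negative charge and N8 a formal positive one; on the right both are neutral. The allyl group leaves boron through C9 and arrives on C5 through C3, its other end. C3-C5 forms as the new bond and C9-B1 breaks. C2-C9 rises to a double bond, while C3-C2 and N8-C5 each drop to a single bond.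

How high does the saddle point stand above the reactant? What becomes of that height when the kind of energy changes, and what when the same geometries go to another level?

What follows is electronic energy at ωB97M-V/def2-TZVP on geometries from B3LYP-D3(BJ)/def2-SVP in the gas phase, with each barrier counted from the reactant at its lowest located minimum, wherever nothing else is named. For this saddle point the calculation finds a barrier that comes to 18.1 kcal/mol above the reactant at its lowest located minimum, in electronic energy at ωB97M-V/def2-TZVP//B3LYP-D3(BJ)/def2-SVP in the gas phase.

The kinds of energy now come one at a time, starting from this bare electronic energy. Zero-point energy comes in with a barrier that comes to 18.4 kcal/mol above the reactant at its lowest located minimum, in electronic energy with zero-point energy at ωB97M-V/def2-TZVP//B3LYP-D3(BJ)/def2-SVP in the gas phase. The barrier, counted from the reactant at its lowest located minimum, moves by 0.3 kcal/mol when electronic energy with zero-point energy takes the place of electronic energy at B3LYP-D3(BJ)/def2-SVP in the gas phase: the two values count as about the same. Enthalpy brings a barrier that comes to 17.6 kcal/mol above the reactant at its lowest located minimum, in enthalpy at ωB97M-V/def2-TZVP//B3LYP-D3(BJ)/def2-SVP in the gas phase. The barrier, counted from the reactant at its lowest located minimum, moves by 0.5 kcal/mol when enthalpy takes the place of electronic energy at B3LYP-D3(BJ)/def2-SVP in the gas phase: the two values count as about the same. Free energy comes next, with a barrier that comes to 20.5 kcal/mol above the reactant at its lowest located minimum, in free energy (harmonic, 1 atm) at ωB97M-V/def2-TZVP//B3LYP-D3(BJ)/def2-SVP in the gas phase. The barrier, counted from the reactant at its lowest located minimum, rises by 2.4 kcal/mol when free energy (harmonic, 1 atm) takes the place of electronic energy at B3LYP-D3(BJ)/def2-SVP in the gas phase. The low modes get their own treatment in a barrier that comes to 19.6 kcal/mol above the reactant at its lowest located minimum, in free energy (low modes after Grimme, 1 atm) at ωB97M-V/def2-TZVP//B3LYP-D3(BJ)/def2-SVP in the gas phase. The barrier, counted from the reactant at its lowest located minimum, rises by 1.5 kcal/mol when free energy (low modes after Grimme, 1 atm) takes the place of electronic energy at B3LYP-D3(BJ)/def2-SVP in the gas phase.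

The standard state of a free energy names the reference concentration of a dissolved species, the concentration at which that free energy is quoted. The harmonic treatment, on this footing, stands at a barrier that comes to 20.5 kcal/mol above the reactant at its lowest located minimum, in free energy (harmonic, 1 M) at ωB97M-V/def2-TZVP//B3LYP-D3(BJ)/def2-SVP in the gas phase. The low-mode treatment stands at a barrier that comes to 19.6 kcal/mol above the reactant at its lowest located minimum, in free energy (low modes after Grimme, 1 M) at ωB97M-V/def2-TZVP//B3LYP-D3(BJ)/def2-SVP in the gas phase.

The geometries stay fixed for the last comparison, and only the level varies. On the geometries optimised at B3LYP-D3(BJ)/def2-SVP, the saddle point's and those of the minima on both sides, the barrier in electronic energy above the reactant at its lowest located minimum in the gas phase comes to 13.6 kcal/mol at B3LYP-D3(BJ)/def2-SVP, 15.3 kcal/mol at B3LYP/6-31G(d), 17.3 kcal/mol at M06-2X/def2-TZVP, 17.2 kcal/mol at ωB97X-D/def2-TZVP and 18.1 kcal/mol at ωB97M-V/def2-TZVP. Measured against the geometry's own level, from B3LYP-D3(BJ)/def2-SVP to B3LYP/6-31G(d)//B3LYP-D3(BJ)/def2-SVP the barrier, counted from the reactant at its lowest located minimum, rises by 1.7 kcal/mol; both barriers are in electronic energy in the gas phase. A second comparison runs on the same footing: from B3LYP-D3(BJ)/def2-SVP to M06-2X/def2-TZVP//B3LYP-D3(BJ)/def2-SVP the barrier, counted from the reactant at its lowest located minimum, rises by 3.7 kcal/mol; both barriers are in electronic energy in the gas phase. The third reads alike in form: from B3LYP-D3(BJ)/def2-SVP to ωB97X-D/def2-TZVP//B3LYP-D3(BJ)/def2-SVP the barrier, counted from the reactant at its lowest located minimum, rises by 3.6 kcal/mol; both barriers are in electronic energy in the gas phase.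

Where does the step lead? The path has a reaction energy that comes to -21.5 kcal/mol between the minima at the two ends of the path, in electronic energy at B3LYP-D3(BJ)/def2-SVP in the gas phase. The step ends with a reaction energy that comes to -20.8 kcal/mol between the minima at the two ends of the path, in electronic energy at ωB97M-V/def2-TZVP//B3LYP-D3(BJ)/def2-SVP in the gas phase.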